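Note to self, groups at the reacting atoms first: the azide `C=C[N:4]=[N+:1]=[N-:3]` has a vinyl group on N4 and nothing further on the terminal N3, and the alkene `CC(=O)O[CH:8]=[C:2](C)C` has an acetoxy group and one hydrogen on C8 and two methyl groups on C2. The product side is `C=C[N:4]1[N:1]=[N:3][C@H:8](OC(C)=O)[C:2]1(C)C`. As drawn, from left to right, this step is a 1,3-dipolar cycloaddition of an azide to an alkene. The left side is two separate molecules: the azide, a chain of N4, N1 and N3 with a formal positive charge on N1 and a formal negative charge on N3, and the alkene, whose double bond joins C8 to C2. The right side is one molecule, a five-membered ring of three nitrogens and two carbons, with no formal charges. Two bonds form: N4-C2 and N3-C8. No bond breaks outright. N4-N1 drops to a single bond, and C2-C8 drops to a single bond. The ring's one double bond, as drawn, lies between N1 and N3. N4 ends up bonded to the vinyl carbon, N1 and C2. C8 is drawn with a defined configuration, and its four partners are N3, C2, the acetoxy oxygen and the hydrogen. Reaction energies are differences between the separate, relaxed molecules of the two sides; the geometries come from B3LYP-D3(BJ)/def2-SVP and stay the same at both levels; the energies are electronic, in the gas phase. For this step the calculation gives a reaction energy of -19.0 kcal/mol at B3LYP/def2-SVP and of -28.5 kcal/mol at B3LYP-D3(BJ)/def2-SVP, a shift of -9.5 kcal/mol. Within the class, over 636 counted steps, the median shift is -7.5 kcal/mol and eight of ten fall between -9.2 kcal/mol and -6.0 kcal/mol; among those counted, this step lies under that span. For a further step in this class, the class's rule gives its reaction energy at B3LYP-D3(BJ)/def2-SVP as the one at B3LYP/def2-SVP less 7.5 kcal/mol, give or take 1.7 kcal/mol (how far the span above reaches from its median); the margin is on the shift between the two levels alone, not on how accurate either level is. This step by the rule: -19.0 kcal/mol less 7.5 kcal/mol comes to -26.5 kcal/mol, against -28.5 kcal/mol at B3LYP-D3(BJ)/def2-SVP, a gap of 2.0 kcal/mol, outside the margin.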